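B: In `CO[C:1](=[S:7])[O:3][c:9]1ccc(COC(C)=O)cc1>>CO[C:1]([S:7][c:9]1ccc(COC(C)=O)cc1)=[O:3]`, how far has each reacting bond come at the transition state, and how high is the barrier?

A: The step drawn here, read from left to right, is a 1,3 shift of an aryl group from oxygen to sulfur in O-aryl thiono compounds.

B: Read the drawing with me. What is attached to the reacting atoms?

A: C9 is a ring carbon of a benzene ring, and the ring carries a methylene with an acetate ester para to C9. In the reactant C9 is bound to O3. O3 is bound to C1, which also holds a methoxy group and is double-bonded to S7. C9-S7 forms and C9-O3 breaks. O3-C1 rises to a double bond, and C1-S7 drops to a single bond.

B: So C9 has two partners to deal with. How long are those two bonds at the saddle point?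

A: The optimised structure has lengths of 2.30 Å for C9-S7 and 1.85 Å for C9-O3 at the transition state. The ends of the path carry C9-O3 at 1.39 Å at the reactant end of the path and C9-S7 at 1.79 Å at the product end of the path.

B: How far has each bond come, then?

A: By bond order is meant the Wiberg bond order in the IAO basis, by charge the IAO charge, at B3LYP-D3(BJ)/def2-SVP. The saddle point has a C9-S7 bond order of 0.52 at the transition state and a C9-O3 bond order of 0.43. C9-S7 has made 51% of its change in bond order, and C9-O3 has made 54% of its change in bond order. At the transition state, C9-O3 and C9-S7 are about equally far along.

B: And the two bonds at C1?

A: Here the calculation shows an O3-C1 bond order of 1.40 at the transition state and a C1-S7 bond order of 1.29.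

B: Where does that place the saddle point between reactant and product, and what is the shape of the path?

A: The transition state is central. Along the path the bonds change in one stage.

B: How does charge sit on the atoms around C9?

A: Sulfur has a charge of -0.19 e on S7 at the reactant end of the path and a charge of -0.06 e on S7 at the transition state. Oxygen has a charge of -0.31 e on O3 at the reactant end of the path and a charge of -0.40 e on O3 at the transition state. The ring carbon itself has a charge of 0.20 e on C9 at the reactant end of the path and a charge of 0.18 e on C9 at the transition state.

B: Now the energy. How high is the pass?

A: What follows is electronic energy at ωB97M-V/def2-TZVP on geometries from B3LYP-D3(BJ)/def2-SVP in the gas phase, with each barrier counted from the reactant at its lowest located minimum, wherever nothing else is named. The calculation gives a barrier of 45.0 kcal/mol at ωB97M-V/def2-TZVP//B3LYP-D3(BJ)/def2-SVP in the gas phase, in electronic energy, above the reactant at its lowest located minimum.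

B: And where does the step end?

A: It ends with a reaction energy of -14.6 kcal/mol at ωB97M-V/def2-TZVP//B3LYP-D3(BJ)/def2-SVP in the gas phase, in electronic energy, between the reactant and the product, each at its lowest located minimum.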